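`C[S@@+:2]([CH2-:4])[CH2:6]/[CH:7]=[CH:5]/C1CC1>>C[S:2][CH2:4][C@@H:5](C1CC1)[CH:7]=[CH2:6]`

`C[S@+:2]([CH2-:4])[CH2:6]/[CH:7]=[CH:5]/C1CCCC1>>C[S:2][CH2:4][C@H:5](C1CCCC1)[CH:7]=[CH2:6]`

The pair shown is made of two reactions of a single class: each time, from left to right as drawn, a [2,3]-sigmatropic rearrangement of an allylic sulfonium or ammonium ylide.

One thing changes between the two structures: the ring carried by C5, a cyclopropyl group of three carbons in the cyclopropyl member and a cyclopentyl group of five carbons in the cyclopentyl member. On the left-hand side of both stands a sulfonium ylide: S2 has a formal positive charge and carries a methyl group, the methylene C4 with a formal negative charge, and the allylic chain through C6, C7 and C5. On the right-hand side stands a neutral sulfide: both formal charges are gone, and the chain from C5 ends in a terminal vinyl group made of C7 and C6. The right-hand side has a new bond, C5-C4, and the bond C6-S2 is gone. C7-C6 rises to a double bond, and C5-C7 drops to a single bond. The changed group sits directly on C5 on both sides, so it is on an atom whose bonds change. On the left-hand side C5 is the alkene carbon two bonds from C6. On the right-hand side C5 is a stereocentre bearing the ring, C4, C7 and a hydrogen.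

A reaction energy is, for both members, the difference between the reactant and the product, each at its lowest located minimum, left-hand side subtracted from right-hand side; the same structures, optimised at B3LYP-D3(BJ)/def2-SVP, are used for both kinds of energy, and the harmonic frequencies come from that level; the four reaction energies are computed at B3LYP-D3(BJ)/def2-SVP for the gas phase; lower means more negative or less positive, and a lower member is named only where the two differ by more than 1.0 kcal/mol; each free energy is that of ideal gases at 1 atm and 298.15 K.

In electronic energy, -51.5 kcal/mol is computed as the reaction energy of the cyclopropyl member, -52.2 kcal/mol as that of the cyclopentyl member; the two differ by 0.7 kcal/mol: too close to call.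

Taken in free energy, the reaction energy is -49.4 kcal/mol in the cyclopropyl member's case and -50.9 kcal/mol in the cyclopentyl member's: the cyclopentyl member is lower in reaction energy by 1.5 kcal/mol.

The cyclopentyl member's reaction energy less the cyclopropyl member's equals the energy of an exchange on paper, in which the cyclopentyl member's reaction runs forwards and the cyclopropyl member's backwards.

The shifts from electronic energy to free energy are +2.1 kcal/mol (the cyclopropyl member) and +1.3 kcal/mol (the cyclopentyl member); the difference reads -0.7 kcal/mol in electronic energy and -1.5 kcal/mol in free energy and so changes by 0.8 kcal/mol.

The count for this class covers 32 pairs built from 41 reactions: 0.5 kcal/mol is the median size of a difference's change, 1.4 kcal/mol that of a reaction energy's shift; in eight pairs out of ten the change is 0.8 kcal/mol or less; for the 12 pairs that can be ranked in electronic energy, the ranking in free energy is the same in 10, reversed in none and too close to call in 2; this pair is one of the pairs counted for the class.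

Given a further pair from this class, the difference in free energy can be put equal to the one in electronic energy, a rule that is off by 0.8 kcal/mol or less eight times out of ten; the ranking is kept in 10 of 12 ranked pairs; a difference changes by 0.5 kcal/mol in the median, a reaction energy on its own shifts by 1.4 kcal/mol: at least twice as much; agreement between the two settings is counted; the accuracy of the harmonic treatment is a separate matter.

In this pair the difference changes by 0.8 kcal/mol, within the rule's 0.8 kcal/mol; no ranking can be given in electronic energy; in free energy the cyclopentyl member is the lower.

How often such an estimate holds was counted on some computed cases of the class; for further cases it may hold less often.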